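The reactant end of the path holds two molecules. In the sulfide `CC(=O)OCC[S:5]C`, S5 is bonded to two carbons: one belongs to a methyl group, the other to a two-carbon chain whose other end carries the oxygen of an acetate ester. In the alkyl halide `N#C[CH2:2][Br:7]`, C2 is bonded to four atoms: the carbon of the cyano group, two hydrogens and Br7. Both molecules are formally neutral. S5 stands two carbons away from the ester oxygen, and the cyano group stands directly on C2.

Written out, the step is `CC(=O)OCC[S:5]C.N#C[CH2:2][Br:7]>>CC(=O)OCC[S@+:5](C)[CH2:2]C#N.[Br-:7]`. As drawn, from left to right, this step is a bimolecular alkylation of a sulfide by an alkyl halide to a sulfonium salt. Reading the two sides against each other, one bond forms, S5-C2, and one breaks, C2-Br7. The new bond joins the sulfur of one molecule to the carbon of the other, so the two molecules become one cation, and Br7 becomes its counterion. On the right, S5 is bonded to three carbons and bears a formal positive charge, and Br7 stands alone as a bromide ion with a formal negative charge. C2 stays bonded to the cyano carbon and the two hydrogens, and the acetate ester stands unchanged on the chain. The three carbons on S5 are different, and the drawn product marks S5 as a stereocentre.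

Energies and bond orders now enter. Barriers are counted from the complex of the two partners; unless something else is named they are given in electronic energy, in a conductor-like polarizable continuum model of acetonitrile, at B3LYP-D3(BJ)/ma-def2-SVP (with p functions on hydrogen); the geometries were optimised in that medium too. Charges are IAO charges and bond orders are Wiberg bond orders in the IAO basis. The path has a single stage. The atoms to look at are S5, C2 and Br7, the three at the centre of the change. At 2% of the stretch of the path in which the bonds change the electronic energy at B3LYP-D3(BJ)/ma-def2-SVP (with p functions on hydrogen) in a conductor-like polarizable continuum model of acetonitrile is 3.2 kcal/mol above the complex of the two partners, with S5-C2 at 2.92 Å (bond order 0.06), C2-Br7 at 2.07 Å (0.88).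

How high is the barrier of this step? The calculation gives a 13.6 kcal/mol barrier in electronic energy above the complex of the two partners at B3LYP-D3(BJ)/ma-def2-SVP (with p functions on hydrogen) in a conductor-like polarizable continuum model of acetonitrile. Beside it stands a 21.4 kcal/mol barrier in electronic energy above the complex of the two partners at ωB97M-V/def2-TZVP//B3LYP-D3(BJ)/ma-def2-SVP (with p functions on hydrogen) in a conductor-like polarizable continuum model of acetonitrile.

Where does the transition state lie? The transition state comes at 49% of the stretch of the path in which the bonds change. How much of the change in bonding has taken place there? The two forming and breaking bonds have made 48% of their change in bond order at the transition state, on average: by that measure (under 40% early, over 60% late) it is central; where it lies on the way, in per cent of the stretch, is another measure. The atoms to look at there are again S5, C2 and Br7. At 49% of the stretch of the path in which the bonds change the electronic energy at B3LYP-D3(BJ)/ma-def2-SVP (with p functions on hydrogen) in a conductor-like polarizable continuum model of acetonitrile is 13.6 kcal/mol above the complex of the two partners, with S5-C2 at 2.45 Å (bond order 0.40), C2-Br7 at 2.52 Å (0.43). The point at 49% of that stretch is not the path's end: its energy stands 18.9 kcal/mol above the minimum at the product end of the path. The step has a reaction energy of -5.3 kcal/mol in electronic energy between the minima at the two ends of the path at B3LYP-D3(BJ)/ma-def2-SVP (with p functions on hydrogen) in a conductor-like polarizable continuum model of acetonitrile.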